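I start with the drawing. `FC(F)[C:5]#[N+:2][CH-:8][C:3]1=[C:4]([CH3:6])CCC1>>FC(F)/[CH:5]=[N:2]/[CH:8]=[C:3]1/CCC[C:4]1=[CH2:6]`

On the left, C5 carries a difluoromethyl group and is triple-bonded to N2, which holds the formal positive charge. N2 is joined to C8, the carbon with the formal negative charge and a single hydrogen. C8 sits on C3. C3 is double-bonded to C4, and C4 carries a methyl group, C6, with H6 among its three hydrogens. The ring has five members on both sides of the arrow. The chain from C6 to C5 runs through C4, C3, C8 and N2. On the right, both formal charges are gone. C5 now holds the former H6 next to the difluoromethyl group, and C6 is a methylene end on C4.

The step drawn here, read from left to right, is a [1,6] shift of hydrogen from a methyl group, cis to the dipole on the far carbon of the vinyl group, to the nitrile carbon of a C-vinyl nitrile ylide, giving a 2-azatriene.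

I write down the bonds that must change. H6-C6 breaks. H6-C5 forms. C6-C4 rises to a double bond. C3-C8 rises to a double bond. C4-C3 drops to a single bond. C5-N2 drops from a triple to a double bond. That is my list from the drawing, and I commit to it.

Now I need a scale for what comes next. Energies are given in electronic energy at B3LYP-D3(BJ)/def2-SVP in the gas phase and a barrier is counted from the minimum at the reactant end of the path, unless something else is named. By bond order is meant the Wiberg bond order in the IAO basis, by charge the IAO charge. The path runs in one stage.

I take H6 and its two neighbours, C5 and C6, and look at them on the climb. The point at 24% of the stretch of the path in which the bonds change has an electronic energy at B3LYP-D3(BJ)/def2-SVP in the gas phase of 8.3 kcal/mol above the minimum at the reactant end of the path, with 1.87 Å for H6-C5 (bond order 0.09), 1.12 Å for H6-C6 (0.85).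

Two things are still open, and I take them one at a time. Where does the transition state lie? Judged by how far the bond changes have come at the transition state, 44% on average (under 40% early, over 60% late), the transition state is central; the per cent of the stretch says where it lies on the way, which is another measure.

Next comes the height. How high is the barrier? The calculation finds a 13.3 kcal/mol barrier at B3LYP-D3(BJ)/def2-SVP in the gas phase, in electronic energy, above the minimum at the reactant end of the path. Beside it stands a 16.8 kcal/mol barrier at ωB97M-V/def2-TZVP//B3LYP-D3(BJ)/def2-SVP in the gas phase, in electronic energy, above the minimum at the reactant end of the path.

I return to H6 and read C5 and C6 on either side of it once more. The point at 57% of the stretch of the path in which the bonds change has an electronic energy at B3LYP-D3(BJ)/def2-SVP in the gas phase of 13.3 kcal/mol above the minimum at the reactant end of the path, with 1.41 Å for H6-C5 (bond order 0.40), 1.31 Å for H6-C6 (0.52). At 57% of that stretch the path is not yet at its end: the energy there lies 29.9 kcal/mol above the minimum at the product end of the path. The step has a -16.6 kcal/mol reaction energy at B3LYP-D3(BJ)/def2-SVP in the gas phase, in electronic energy, between the minima at the two ends of the path.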